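`C[C:8]1=[CH:7][CH:3]=[C:5](c2ccoc2)[CH2:9][CH2:13]1.[CH2:1]=[CH2:4]`

One reactant is built on a six-membered carbon ring with two substituents. The methyl group stands on C8 and the furan ring on C5. The two hydrogens in play sit on the ring carbons next to these: H13 on C13, which is joined to C8, and H9 on C9, which is joined to C5. C9 and C13 are bonded to each other, and each carries one further hydrogen that stays on it. The remaining ring atoms carry two double bonds as drawn, one between C8 and C7 and one between C3 and C5, linked through C7-C3. The other reactant is ethene, with nothing on C1 or C4 but hydrogens.

As drawn, the reaction is `C[C:8]1=[CH:7][CH:3]=[C:5](c2ccoc2)[CH2:9][CH2:13]1.[CH2:1]=[CH2:4]>>C[c:8]1[cH:7][cH:3][c:5](-c2ccoc2)[cH:9][cH:13]1.[CH3:1][CH3:4]`. As drawn, from left to right, this step is a transfer of two hydrogens from a dihydroarene to an alkene, drawn as one step.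

Two bonds break, H9-C9 and C13-H13, and two form, H9-C1 and H13-C4. H9 moves to C1 and H13 moves to C4, each to its own end of the ethene. C1-C4 drops to a single bond, which gives the ethane on the right. In the ring, C9-C13 gains double-bond character. The methyl group on C8 and the furan ring on C5 stand in the same places on both sides of the drawing.

For the numbers that come, energies are given in electronic energy at B3LYP-D3(BJ)/def2-SVP in the gas phase and a barrier is counted from the complex of the two partners, unless something else is named. The bond orders are of Wiberg's kind, in the IAO basis.

Do the two new bonds to hydrogen change in concert, and the two old ones? Along the path H13-C4 and H9-C1 change together, and along the path H9-C9 and C13-H13 change together.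

Follow H9 and H13 from the reactant end: the point at 24% of the stretch of the path in which the bonds change has an electronic energy at B3LYP-D3(BJ)/def2-SVP in the gas phase of 15.6 kcal/mol above the complex of the two partners, with 1.80 Å for H9-C1 (bond order 0.09), 1.80 Å for H13-C4 (0.09), 1.11 Å for H9-C9 (0.84), 1.11 Å for C13-H13 (0.84).

Where does the transition state lie? The transition state comes at 52% of the stretch of the path in which the bonds change.

How high does it stand? The climb comes out as a barrier that comes to 26.9 kcal/mol above the complex of the two partners, in electronic energy at B3LYP-D3(BJ)/def2-SVP in the gas phase. Beside it stands a barrier that comes to 36.7 kcal/mol above the complex of the two partners, in electronic energy at ωB97M-V/def2-TZVP//B3LYP-D3(BJ)/def2-SVP in the gas phase.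

How far have the bond changes come at that saddle point? Judged by how far the bond changes have come at the transition state, 41% on average (under 40% early, over 60% late), the transition state is central; the per cent of the stretch says where it lies on the way, which is another measure.

Does either of the two breaking bonds stand ahead of the other there? At the transition state, H9-C9 and C13-H13 are about equally far along.

Look again at H9-C1, H13-C4, H9-C9 and C13-H13: the point at 52% of the stretch of the path in which the bonds change has an electronic energy at B3LYP-D3(BJ)/def2-SVP in the gas phase of 26.9 kcal/mol above the complex of the two partners, with 1.46 Å for H9-C1 (bond order 0.38), 1.46 Å for H13-C4 (0.39), 1.30 Å for H9-C9 (0.55), 1.30 Å for C13-H13 (0.54).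

The point at 52% of that stretch is not the path's end: its energy stands 67.3 kcal/mol above the minimum at the product end of the path. The calculation gives a -40.4 kcal/mol reaction energy between the minima at the two ends of the path, in electronic energy at B3LYP-D3(BJ)/def2-SVP in the gas phase.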